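`[H]/N=[CH:9]/[C:4](C)(C)[C:8](=O)O`

I start with what is drawn. C9 is an imine carbon. It carries H9, and it has a double bond to a nitrogen that bears its own hydrogen. Next to C9 sits C4, a quaternary carbon with two methyl groups. C4 also carries C8, the carbon of a carboxylic acid group. C8 has one double bond to oxygen and one single bond to a hydroxyl oxygen. There is no ring in the reactant.

I write the reaction down so that I can check each atom against it: `[H]/N=[CH:9]/[C:4](C)(C)[C:8](=O)O>>C[C:4](C)=[C:9]=N.O=[CH:8]O`.

Now I go through the atoms one at a time. C8 ends up holding the former H9 in the place of C4, and it keeps both oxygens. So the fragment with C8 is `O=CO`. C9 gives up H9 and keeps its nitrogen. C4 keeps both methyl groups. The other fragment is `C[C:4](C)=[C:9]=N`, with C9 in the middle of two double bonds.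

That fixes the list of changes. C8-H9 forms. C9-H9 breaks. C4-C8 breaks. C4-C9 gains double-bond character. So one bond forms and two break, all in one step. H9, C9, C4 and C8 are the reacting atoms, and at the transition state they form a ring of four atoms.

Before any number, I take up what a forecaster made of these structures. The forecaster reasoned that a shift across a four-atom ring would overlap poorly. It thought that C8 would be a poor acceptor for H9, and it expected the climb to be hard. The forecaster argued that the two products would be less stable than the closed reactant, so it expected a late transition state. It expected C4-C8 to be already long at that point. The forecaster also expected C9-H9 to change before C8-H9. It reasoned that H9 could not be received until C8 had begun to lose its bond to C4. It pictured the new C8-H9 bond closing largely after the saddle. It concluded that the path would run in two stages.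

Now I walk the path, and I fix my terms. Unless something else is named, an energy here is an electronic energy at B3LYP-D3(BJ)/def2-SVP in the gas phase, and a barrier is counted from the minimum at the reactant end of the path. Bond orders are Wiberg bond orders in the IAO basis and charges are IAO charges.

Three bonds are mine to watch: the two bonds to H9, and C4-C8. I take the reactant side of the stretch. 3% into the stretch of the path in which the bonds change, the electronic energy at B3LYP-D3(BJ)/def2-SVP in the gas phase stands at 38.7 kcal/mol above the minimum at the reactant end of the path; C8-H9 is 1.84 Å long (bond order 0.05), C9-H9 is 1.19 Å long (0.84), C4-C8 is 1.58 Å long (0.87).

Next I want the top of the climb. Where does it lie? The transition state lies at 33% of the stretch of the path in which the bonds change. I read the same three bonds at that spot. 33% into the stretch of the path in which the bonds change, the electronic energy at B3LYP-D3(BJ)/def2-SVP in the gas phase stands at 86.7 kcal/mol above the minimum at the reactant end of the path; C8-H9 is 1.26 Å long (bond order 0.65), C9-H9 is 1.87 Å long (0.15), C4-C8 is 1.63 Å long (0.76). C4-C8 is less stretched here than the forecaster expected. The forecast that C8-H9 would close largely after the saddle does not hold: that bond is already mostly formed.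

How high is this saddle? The climb comes out as an 86.7 kcal/mol barrier in electronic energy above the minimum at the reactant end of the path at B3LYP-D3(BJ)/def2-SVP in the gas phase. Beside it stands an 89.0 kcal/mol barrier in electronic energy above the minimum at the reactant end of the path at ωB97M-V/def2-TZVP//B3LYP-D3(BJ)/def2-SVP in the gas phase. The blind forecast of 68.0 kcal/mol for the barrier in electronic energy above the minimum at the reactant end of the path at B3LYP-D3(BJ)/def2-SVP in the gas phase lies 18.7 kcal/mol under the calculated value.

I turn to the place of the saddle on the path. The blind forecast that the transition state would be late does not hold: judged by how far the bond changes have come, the transition state is central.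

What about the sequence of the bond changes? I take the two bonds to H9 as a pair here. The forecast that C9-H9 would change before C8-H9 along the path does not hold: along the path C9-H9 and C8-H9 change together. And how does the carbon-carbon bond stand against that pair? Along the path C8-H9 changes before C4-C8, and along the path C4-C8 lags behind C9-H9. I check the same thing at the saddle itself. At the transition state, C8-H9 is further along than C4-C8, and at the transition state, C4-C8 is less advanced than C9-H9.

Now the shape of the whole profile. The blind forecast that the path would run in two stages does not hold: the path has a single stage.

I go on toward the product end. The bond to watch now is C4-C8, and I read H9 on its two sides again. 98% into the stretch of the path in which the bonds change, the electronic energy at B3LYP-D3(BJ)/def2-SVP in the gas phase stands at 49.2 kcal/mol above the minimum at the reactant end of the path; C8-H9 is 1.11 Å long (bond order 0.89), C9-H9 is 2.38 Å long (0.00), C4-C8 is 2.21 Å long (0.16). At 98% of that stretch the path is not yet at its end: the energy there lies 21.9 kcal/mol above the minimum at the product end of the path. The step carries a reaction energy in electronic energy between the minima at the two ends of the path at B3LYP-D3(BJ)/def2-SVP in the gas phase that comes to 27.3 kcal/mol.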